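Let us begin with the bonds that have to be made and broken, and you find them by their atom labels in the reaction as drawn: `C[N-:5][N+:7]#[C:6]C(F)(F)F.C[C:3](c1ncco1)=[O:1]>>C[N:5]1[N:7]=[C:6](C(F)(F)F)[O:1][C@@:3]1(C)c1ncco1`. As drawn, from left to right, this step is a 1,3-dipolar cycloaddition of a nitrile imine to a carbonyl group.

Which bonds are new on the product side? C6-O1 and N5-C3: two bonds form, and each joins an atom of the nitrile imine to an atom of the carbonyl group. And what is gone? No pair of atoms is parted outright; what is lost is multiple bonding. O1-C3, the double bond of the ketone, drops to a single bond. C6-N7 is drawn triple on the left and double on the right.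

Now look at the molecules. On the left you have two of them. `C[N-:5][N+:7]#[C:6]C(F)(F)F` is the nitrile imine: N5 carries a methyl group and a formal negative charge, N7 carries a formal positive charge, and C6 carries a trifluoromethyl group. `C[C:3](=[O:1])c1ncco1` is a ketone: C3 carries O1, a methyl group and an oxazole ring, attached through the ring carbon that stands between the ring's oxygen and nitrogen.

What stands on the right? One molecule, `C[N:5]1[N:7]=[C:6](C(F)(F)F)[O:1][C@@:3]1(C)c1ncco1`, with a five-membered ring made of N5, N7, C6, O1 and C3. Neither nitrogen has a formal charge there. And what sits at C3 now? Four different neighbours: O1, N5, a methyl group and the oxazole ring, and the product is drawn with one defined configuration at that centre.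

All energies are electronic energies in the gas phase; only the level of the energy changes: the geometries are those of B3LYP-D3(BJ)/def2-SVP; each reaction energy is taken between the separate, relaxed molecules of the two sides. The reaction energy of this step is -49.3 kcal/mol at B3LYP-D3(BJ)/def2-SVP, -41.7 kcal/mol at B3LYP-D3(BJ)/def2-TZVP, a shift of +7.6 kcal/mol. Over 67 counted steps of this class, the shift has its median at +6.4 kcal/mol; +5.2 kcal/mol to +7.9 kcal/mol holds eight of ten; this step, one of those counted, lies inside that span. For a further step of this class, add 6.4 kcal/mol to the value at B3LYP-D3(BJ)/def2-SVP, and the result estimates its reaction energy at B3LYP-D3(BJ)/def2-TZVP; the margin is 1.5 kcal/mol, that span's farthest reach from its median; the margin tells how well the one level can stand in for the other in this class, not how accurate either is. This step by the rule: -49.3 kcal/mol plus 6.4 kcal/mol comes to -42.9 kcal/mol; the value computed at B3LYP-D3(BJ)/def2-TZVP is -41.7 kcal/mol, 1.2 kcal/mol away, inside the margin. B3LYP-D3(BJ)/def2-TZVP puts this step's reaction energy too high: on the same geometries ωB97M-V/def2-TZVP gives -55.8 kcal/mol.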